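`[CH2:3]=[NH+:5][CH2-:2].OC[C:6]#[CH:8]`

Two new bonds have to be made in this step, C3-C8 and C2-C6, both between carbon atoms, and no bond is drawn as broken. In the drawing, C3-N5 drops to a single bond, and C8-C6, triple on the left, is double on the right. The reaction as drawn is `[CH2:3]=[NH+:5][CH2-:2].OC[C:6]#[CH:8]>>OC[C:6]1=[CH:8][CH2:3][NH:5][CH2:2]1`. As drawn, from left to right, this step is a 1,3-dipolar cycloaddition of an azomethine ylide to an alkyne.

The three-atom partner, `[CH2:3]=[NH+:5][CH2-:2]`, is a chain of C3, N5 and C2. C3 is doubly bonded to N5, N5 bears one hydrogen and a formal positive charge, and C2 bears a formal negative charge. The two ends of this chain, C3 and C2, are the atoms that take up new bonds. The second partner, `OC[C:6]#[CH:8]`, has C6 and C8 joined by the triple bond; C8 carries one hydrogen, and C6 carries a methylene group with a hydroxyl group on it. In the drawn product, `OC[C:6]1=[CH:8][CH2:3][NH:5][CH2:2]1`, C3 is bonded to C8 and C2 to C6. This product has no formal charges. Its ring has five atoms, running N5, C2, C6, C8, C3 and back to N5, and the hydroxymethyl group stays on C6.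

The drawing leaves the path itself open, and the questions about it are taken in turn below. The setting, unless another is named: electronic energy, B3LYP-D3(BJ)/def2-SVP, the gas phase, with a barrier measured from the complex of the two partners. Throughout, the charges are IAO charges and the bond orders are of Wiberg's kind, in the IAO basis.

Where on the path does the transition state lie? The transition state comes at 22% of the stretch of the path in which the bonds change. The atoms to look at there are C3 and C8, and C2 and C6, the two pairs that the new bonds join. At 22% of the stretch of the path in which the bonds change, the electronic energy at B3LYP-D3(BJ)/def2-SVP in the gas phase is 1.9 kcal/mol above the complex of the two partners, with C3-C8 at 2.52 Å (bond order 0.20), C2-C6 at 2.54 Å (0.18).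

How high does that saddle point stand? The calculation gives a 1.9 kcal/mol barrier at B3LYP-D3(BJ)/def2-SVP in the gas phase, in electronic energy, above the complex of the two partners. Beside it stands a 2.6 kcal/mol barrier at ωB97M-V/def2-TZVP//B3LYP-D3(BJ)/def2-SVP in the gas phase, in electronic energy, above the complex of the two partners.

How far have the two forming bonds changed at that saddle point, by the measure of bond order? The two forming bonds have made 16% of their change in bond order at the transition state, on average: by that measure (under 40% early, over 60% late) it is early; where it lies on the way, in per cent of the stretch, is another measure. Does either of C3-C8 and C2-C6 stand further on there? At the transition state, C3-C8 and C2-C6 are about equally far along.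

Along the whole stretch, do C3-C8 and C2-C6 change together or one after the other? Along the path C3-C8 and C2-C6 change together. Along the path the bonds change in one stage. C3-C8 has made half of its change by 48% of the stretch of the path in which the bonds change, and C2-C6 has made half of its change by 51% of that stretch.

The next point to read concerns C3-C8 and C2-C6 again, now with C8 and C6 both inside the forming ring. At 97% of the stretch of the path in which the bonds change, the electronic energy at B3LYP-D3(BJ)/def2-SVP in the gas phase is 64.7 kcal/mol below the complex of the two partners, with C3-C8 at 1.62 Å (bond order 0.96), C2-C6 at 1.64 Å (0.93). From the point at 97% of that stretch the energy has 15.4 kcal/mol yet to fall to the minimum at the product end of the path. The step has a reaction energy of -80.1 kcal/mol at B3LYP-D3(BJ)/def2-SVP in the gas phase, in electronic energy, between the minima at the two ends of the path.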